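The question: which bonds change in `FC(F)(F)[C:4]#[N+:5][O-:7].CC[C:9](C(F)(F)F)=[O:1]>>CC[C@@:9]1(C(F)(F)F)[O:7][N:5]=[C:4](C(F)(F)F)[O:1]1`, and how high is the barrier of this step?

The nitrile oxide `[O-:7][N+:5]#[C:4]C(F)(F)F` carries a trifluoromethyl group on C4; C4 is joined by a triple bond to N5, which bears a formal positive charge and is joined to O7, which bears a formal negative charge. The ketone `CC[C:9](=[O:1])C(F)(F)F` has a double bond between C9 and O1, and C9 carries a trifluoromethyl group and an ethyl group. As drawn, from left to right, this step is a 1,3-dipolar cycloaddition of a nitrile oxide to a carbonyl group.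

C4 and O7 are the two ends of the chain C4, N5, O7, and O1 and C9 are the two atoms of the carbonyl group. Two bonds form: C4-O1 joins the nitrile carbon to the carbonyl oxygen, and O7-C9 joins the oxide oxygen to the carbonyl carbon. O1-C9 drops to a single bond. C4-N5, drawn triple in the nitrile oxide, is drawn double in the product. At the saddle point the reacting atoms form a ring of five atoms.

The product `CC[C@@:9]1(C(F)(F)F)[O:7][N:5]=[C:4](C(F)(F)F)[O:1]1` has a new five-membered ring. In it C9 is a stereocentre that bears O1, O7, the ethyl group and the trifluoromethyl group, C4 bears O1 and its trifluoromethyl group, and the formal charges on N5 and O7 are gone.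

Electronic energies in the gas phase, barriers from the separated molecules; both levels on geometries from B3LYP-D3(BJ)/def2-SVP. The barrier of this step: 15.9 kcal/mol at B3LYP/def2-SVP; 9.6 kcal/mol at B3LYP-D3(BJ)/def2-SVP; the move, -6.3 kcal/mol. For that change the class's median is -5.5 kcal/mol over 74 steps computed alike; eight of ten lie between -6.6 kcal/mol and -4.8 kcal/mol; this step lies inside that span. With the median of the class added, the barrier at B3LYP/def2-SVP met the one at B3LYP-D3(BJ)/def2-SVP within 1.1 kcal/mol in eight of ten or more of the counted steps; the same sum and allowance serve for a next step computed alike. The bare distance between this step's two barriers is 6.3 kcal/mol; the sum with the median is 10.4 kcal/mol, 0.8 kcal/mol the distance left: within the allowance. The 74 steps counted do not include this step.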